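In the reaction as drawn, `FC(F)[CH2:5][OH:4].Fc1cc(F)cc([N:1]=[CH2:3])c1>>FC(F)[CH:5]=[O:4].Fc1cc(F)cc([NH:1][CH3:3])c1`, a difluoromethyl group sits next to the reacting carbon C5, and an aryl ring with two fluorines, each meta to the ring carbon bearing N1, sits on the reacting nitrogen N1.

The step drawn here, read from left to right, is an uncatalysed transfer of two hydrogens from an alcohol to an imine.

On the left stands the alcohol `FC(F)[CH2:5][OH:4]`. Its carbon C5 bears the difluoromethyl group, the oxygen O4, the hydrogen H5 and a further hydrogen, and O4 carries the hydrogen H4. Its partner is the imine `Fc1cc(F)cc([N:1]=[CH2:3])c1`, in which N1 is double-bonded to the methylene carbon C3 and carries no hydrogen. C3 has two hydrogens and no substituent other than N1.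

On the right stand the aldehyde `FC(F)[CH:5]=[O:4]` and the amine `Fc1cc(F)cc([NH:1][CH3:3])c1`. H5 passes from C5 to C3: H5-C5 breaks and H5-C3 forms. H4 passes from O4 to N1: O4-H4 breaks and H4-N1 forms. On the aldehyde side, C5-O4 rises to a double bond, and C5 keeps one hydrogen. On the amine side, C3-N1 drops to a single bond; C3 is now a methyl group, and N1 is a nitrogen bearing the aryl ring, that methyl group and the former H4. Each side of the drawing holds two separate molecules, and no bond between heavier atoms links the alcohol to the imine. No atom on either side carries a formal charge.

The geometries come from B3LYP-D3(BJ)/def2-SVP and stay the same at both levels; by reaction energy is meant the difference between the separate, relaxed molecules of the two sides; all energies are electronic energies in the gas phase.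

This step's reaction energy reads -7.0 kcal/mol at B3LYP-D3(BJ)/def2-SVP and -4.5 kcal/mol at ωB97M-V/def2-TZVP, a shift of +2.5 kcal/mol.

For this class (188 counted steps), shifts run from +0.2 kcal/mol to +2.8 kcal/mol in eight cases of ten, with a median of +1.7 kcal/mol; this step, not one of those counted, lies inside that span.

For a further step in this class, the estimate of the reaction energy at ωB97M-V/def2-TZVP is the value at B3LYP-D3(BJ)/def2-SVP plus 1.7 kcal/mol; 1.5 kcal/mol is the margin, that span's farthest reach from its median; it is the shift's spread that the margin measures: how near either level comes to the true value is another matter; in this class the margin exceeds half of the median shift (1.5 kcal/mol against 1.7 kcal/mol): eight of ten counted steps shift the same way, by anything from +0.2 kcal/mol to +2.8 kcal/mol, so the rule gives the direction rather than the size.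

On this step: -7.0 kcal/mol plus 1.7 kcal/mol gives -5.3 kcal/mol, against -4.5 kcal/mol at ωB97M-V/def2-TZVP; the difference, 0.8 kcal/mol, is inside the margin; taken over unchanged, the value at B3LYP-D3(BJ)/def2-SVP would lie 2.5 kcal/mol from the one at ωB97M-V/def2-TZVP.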